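Let us put the structures on the board and read them slowly: `FC(F)(F)[C:7]#[N+:4][S-:8].C/[CH:1]=[N:5]/c1ccccc1>>C[C@@H:1]1[S:8][N:4]=[C:7](C(F)(F)F)[N:5]1c1ccccc1`. Partner A is `FC(F)(F)[C:7]#[N+:4][S-:8]`, which bears N4, C7 and S8, and partner B is `C/[CH:1]=[N:5]/c1ccccc1`, which bears C1 and N5. On partner A, the trifluoromethyl group sits on C7, while N4 links C7 to the terminal S8. On partner B, C1 carries a methyl group and a hydrogen, and N5 carries a phenyl ring. The step drawn here, read from left to right, is a 1,3-dipolar cycloaddition of a nitrile sulfide to an imine.

What has to happen in the drawing? Two bonds form, C7-N5 and S8-C1, and the product is a five-membered ring. The N5-C1 double bond drops to a single bond, and the C7-N4 triple bond drops to a double bond. That leaves us with several open questions. Do the two new bonds grow at the same pace, or does one of them run ahead? Which partner gives electrons? How high is the climb, and where does the step end?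

Let us go to the saddle point. The optimised structure has a single imaginary frequency of 305i cm-1 and C7-N5 at 1.96 Å and S8-C1 at 3.25 Å at the transition state. For comparison, the finished ring has C7-N5 at 1.38 Å at the product end of the path and S8-C1 at 1.87 Å.

How far has each bond come? The charges are IAO charges and the bond orders are of Wiberg's kind, in the IAO basis, at B3LYP-D3(BJ)/def2-SVP. At the transition state, C7-N5 is further along than S8-C1, because the bond order of C7-N5 at the transition state, 0.35, is larger than that of S8-C1, 0.10. Where on the path does this point lie? The two forming bonds have made 20% of their change in bond order on average at the transition state, and this is an early transition state.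

Now the flow of electrons. We can pair the frontier orbitals of our two molecules in two ways, and the gap from the HOMO of partner B to the LUMO of partner A at B3LYP-D3(BJ)/def2-SVP, 4.5 eV, is smaller than the gap from the HOMO of partner A to the LUMO of partner B at B3LYP-D3(BJ)/def2-SVP, 6.0 eV. At the saddle point of the calculation, partner B has given up 0.21 e of charge at the transition state, and partner A has taken up 0.21 e of charge at the transition state. We can also follow one atom of partner B: N5 carries -0.28 e on N5 at the reactant end of the path and -0.19 e on N5 at the transition state.

That brings us to the energies, and energies are given in electronic energy at ωB97M-V/def2-TZVP//B3LYP-D3(BJ)/def2-SVP in the gas phase, unless something else is named, and a barrier is counted from the complex of the two partners. The calculation gives a 6.8 kcal/mol barrier in electronic energy above the complex of the two partners at ωB97M-V/def2-TZVP//B3LYP-D3(BJ)/def2-SVP in the gas phase. And where does the step end? The computed path closes with a -45.5 kcal/mol reaction energy in electronic energy between the minima at the two ends of the path at ωB97M-V/def2-TZVP//B3LYP-D3(BJ)/def2-SVP in the gas phase.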